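`[NH2+:9]=[CH-:5].[H]/N=C/C[CH:4]=[O:1]`

Student: In this addition, which bonds change, and how do they change along the way?

Let us begin with the bonds. C4-C5 forms, O1-H9 forms, and N9-H9 breaks. The two partners are `[NH2+:9]=[CH-:5]` and `[H]/N=C/C[CH:4]=[O:1]`, and the product is `[H]/N=C/C[CH:4]([OH:1])/[CH:5]=[N:9]/[H]`. In the small partner, C5 carries a formal negative charge and its neighbour N9 a formal positive charge, and N9 holds the hydrogen H9. In the other partner, C4 and O1 make up the aldehyde group at one end of the chain, while an imine group sits at the other end and keeps its drawn form throughout. In the product, C4 is bonded to C5, O1 carries the former H9 as a hydroxyl group, and N9 keeps one hydrogen. The carbonyl bond C4-O1 drops to a single bond. Now count the atoms that take part: O1, C4, C5, N9 and H9. They close a ring of five atoms at the transition state, so the carbon-carbon bond and the passage of the hydrogen can be written in the same step.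

That leaves three questions. Where on the path does the transition state lie? How high is it? And do the two bonds to H9 change jointly, or one and then the other?

Two conventions are needed for what comes next. On energies: unless something else is named, an energy here is an electronic energy at B3LYP-D3(BJ)/def2-SVP in the gas phase, and a barrier is counted from the complex of the two partners. On the electronic measures: the charges are IAO charges and the bond orders are of Wiberg's kind, in the IAO basis.

Start at the top of the path and look at two things: the distance between the two carbons, and which of its two neighbours holds H9. The calculation gives the saddle point as follows: at 43% of the stretch of the path in which the bonds change the electronic energy at B3LYP-D3(BJ)/def2-SVP in the gas phase is 26.5 kcal/mol above the complex of the two partners, with C4-C5 at 2.30 Å (bond order 0.40), O1-H9 at 1.53 Å (0.19), N9-H9 at 1.10 Å (0.68). The height of that point is the path's own barrier, which the calculation gives as a 26.5 kcal/mol barrier in electronic energy above the complex of the two partners at B3LYP-D3(BJ)/def2-SVP in the gas phase. On the same geometries, a second method yields a 31.2 kcal/mol barrier in electronic energy above the complex of the two partners at ωB97M-V/def2-TZVP//B3LYP-D3(BJ)/def2-SVP in the gas phase.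

Next, go to the product end of the path and look at the same three contacts again: the carbon-carbon distance, the place of H9 between O1 and N9, and the energy. According to the calculation, at 100% of the stretch of the path in which the bonds change the electronic energy at B3LYP-D3(BJ)/def2-SVP in the gas phase is -47.4 kcal/mol above the complex of the two partners, with C4-C5 at 1.55 Å (bond order 0.97), O1-H9 at 0.98 Å (0.75), N9-H9 at 1.73 Å (0.13).

What remains is the question about the hydrogen, which has one bond to give up and one to take on. On this the calculation finds that along the path O1-H9 and N9-H9 change together.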